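Look at the drawing and read off what sits where: `C[Si](C)(C)[C:3]#[N+:1][O-:8].C[C:5]#[C:2]Br>>C[Si](C)(C)[c:3]1[n:1][o:8][c:5](C)[c:2]1Br`. C3 of the nitrile oxide carries the trimethylsilyl group, C2 of the alkyne carries bromine, and C5 carries a methyl group. Two bonds form, C3-C2 and O8-C5. Now put ethyl in place of the silicon group: `CC[C:3]#[N+:1][O-:8]`. The bromoalkyne `C[C:5]#[C:2]Br` stays as it is. Where does the change sit? On C3, at one end of the new C3-C2 bond.

What would you expect from the structures alone? The forecaster reasoned that the silyl group would narrow the frontier gap slightly and nudge the barrier down. The forecaster argued that silicon on C3 would stabilise the linear dipole and that bending toward the transition state would give part of this back. It expected repulsion between the silyl methyls and the bromine at the forming bond. The forecaster concluded that these two costs should outweigh the frontier benefit and that the ethyl member should have the lower barrier. It expected a small gap because the silicon would stand one atom away from the forming bond.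

What follows is electronic energy at ωB97M-V/def2-TZVP on geometries from B3LYP-D3(BJ)/def2-SVP in the gas phase, with each barrier counted from the separated molecules, wherever nothing else is named. Turning to the two barriers, the blind forecast that the ethyl member would have the lower barrier holds: the barrier in electronic energy above the separated molecules at ωB97M-V/def2-TZVP//B3LYP-D3(BJ)/def2-SVP in the gas phase for the trimethylsilyl member, 20.3 kcal/mol, is higher than that for the ethyl member, 14.7 kcal/mol. In the calculation, the barrier in electronic energy above the separated molecules at ωB97M-V/def2-TZVP//B3LYP-D3(BJ)/def2-SVP in the gas phase of the trimethylsilyl member lies 5.6 kcal/mol above that of the ethyl member. The blind forecast of 1.5 kcal/mol for the gap by which the ethyl member would lie below the other, both barriers taken in electronic energy above the separated molecules at ωB97M-V/def2-TZVP//B3LYP-D3(BJ)/def2-SVP in the gas phase, came out 4.1 kcal/mol too small.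

Now you look inside each transition state. Bond orders are Wiberg bond orders in the IAO basis, at B3LYP-D3(BJ)/def2-SVP. Which bond do you ask about? Start with the one on the atom that carries the changed group: the calculation finds that C3-C2 at the transition state of the ethyl member, 2.27 Å, is longer than that bond at the transition state of the trimethylsilyl member, 2.22 Å. Then comes the other new bond, where O8-C5 at the transition state of the trimethylsilyl member, 2.27 Å, is shorter than that bond at the transition state of the ethyl member, 2.34 Å. How far have the two bonds come? The two members are about the same in the share of its change in bond order that C3-C2 has made and the share of its change in bond order that O8-C5 has made, all at the transition state. For the ethyl member alone, C3-C2 and O8-C5 are about equally far along at the transition state of the ethyl member. Along the path, the transition state is early in both members.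

And where does the step end? The reaction energy in electronic energy between the separate, relaxed molecules of the two sides at ωB97M-V/def2-TZVP//B3LYP-D3(BJ)/def2-SVP in the gas phase for the trimethylsilyl member, -74.2 kcal/mol, is higher than that for the ethyl member, -88.7 kcal/mol.

And the O8-C5 distance at the transition state, does it go with the barrier in this pair?

In this pair the lower barrier in electronic energy above the separated molecules at ωB97M-V/def2-TZVP//B3LYP-D3(BJ)/def2-SVP in the gas phase goes with the longer O8-C5 distance at the transition state.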